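I start with what is drawn. The reaction in the trifluoromethyl member is `COC(=O)[N:6]=[N+:2]=[N-:8].FC(F)(F)C[C:3]#[CH:1]>>COC(=O)[n:6]1[n:2][n:8][cH:1][c:3]1CC(F)(F)F`. The azide is `COC(=O)[N:6]=[N+:2]=[N-:8]`, and the alkyne is `[CH:1]#[C:3]CC(F)(F)F`. The ester group sits on N6. N6 is one end of the azide and N8 is the other. On the alkyne, C1 is the terminal carbon and carries a hydrogen. C3 is the internal carbon and carries a methylene. I fix the bonds now: N6-C3 forms and N8-C1 forms. The product `COC(=O)n1nncc1CC(F)(F)F` has a five-membered ring.

The second member keeps the azide and takes the alkyne `[CH:1]#[C:3]Cc1ccoc1`. The one change is the group on that methylene, trifluoromethyl in one member and 3-furyl in the other. It stands on no reacting atom. Between it and C3 lies the methylene. I commit to that placing.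

What should that change do? The forecaster reasoned that the ester group would leave the azide short of electrons. It expected the barrier to respond mainly to how much density the alkyne could offer. The forecaster thought the three fluorines would drain the triple bond through the methylene. That pull should be weakened by the methylene, and it should still cost some barrier. The 3-furyl ring should stay close to neutral through that same methylene. It should also offer a contact with the azide that the fluorinated chain could not give. The forecaster concluded that the 3-furyl member would have the lower barrier, and it guessed a size for the gap.

Energies are given in electronic energy at ωB97M-V/def2-TZVP//B3LYP-D3(BJ)/def2-SVP in the gas phase and a barrier is counted from the separated molecules, unless something else is named. The blind forecast that the 3-furyl member would have the lower barrier holds: the barrier in electronic energy above the separated molecules at ωB97M-V/def2-TZVP//B3LYP-D3(BJ)/def2-SVP in the gas phase for the 3-furyl member, 18.5 kcal/mol, is lower than that for the trifluoromethyl member, 20.3 kcal/mol. The size of the gap: the blind forecast of 1.5 kcal/mol for the gap by which the 3-furyl member would lie below the other, both barriers taken in electronic energy above the separated molecules at ωB97M-V/def2-TZVP//B3LYP-D3(BJ)/def2-SVP in the gas phase, came out 0.3 kcal/mol too small, which counts as a hit. Member against member, the barrier in electronic energy above the separated molecules at ωB97M-V/def2-TZVP//B3LYP-D3(BJ)/def2-SVP in the gas phase of the 3-furyl member lies 1.8 kcal/mol below that of the trifluoromethyl member.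

I go to the transition states now. The changed group hangs on C3 through the methylene. The bond to ask about is N6-C3. N6-C3 at the transition state of the 3-furyl member, 2.27 Å, is longer than that bond at the transition state of the trifluoromethyl member, 2.21 Å.

Then N8-C1, set against N6-C3 inside each member. N6-C3 at the transition state of the trifluoromethyl member, 2.21 Å, is longer than N8-C1, 2.14 Å. N8-C1 at the transition state of the 3-furyl member, 2.11 Å, is shorter than N6-C3, 2.27 Å.

Lengths are one measure. The other is how far each bond has changed. The bond orders are of Wiberg's kind, in the IAO basis, at B3LYP-D3(BJ)/def2-SVP. On that measure, the two members are about the same in the share of its change in bond order that N6-C3 has made and the share of its change in bond order that N8-C1 has made, all at the transition state. One more thing about these saddle points: the transition state is early in both members.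

I move to where the step ends. The reaction energy in electronic energy between the separate, relaxed molecules of the two sides at ωB97M-V/def2-TZVP//B3LYP-D3(BJ)/def2-SVP in the gas phase for the 3-furyl member, -68.1 kcal/mol, is lower than that for the trifluoromethyl member, -66.9 kcal/mol.

I come back to the barriers once more. The barrier in electronic energy above the separated molecules at B3LYP-D3(BJ)/def2-SVP in the gas phase for the 3-furyl member, 10.8 kcal/mol, is lower than that for the trifluoromethyl member, 12.7 kcal/mol.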